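I start with the drawn reactants, `CC[C:5]12[CH:3]=[C:2](O)[N:7]1O2` and `C=C(N)[C:5]12[CH:3]=[C:2](O)[N:7]1O2`. They share one bicyclic core. C5 is bonded to the ring oxygen, to N7, to C3 and to the varied group. That group is ethyl in one member and 1-aminovinyl in the other. The step is `CC[C:5]12O[N:7]1[C:2](O)=[CH:3]2>>CC[c:5]1o[n:7][c:2](O)[cH:3]1`, and the other member has the same reacting atoms. C5-N7 breaks. C5-C3 and C2-N7 gain double-bond character, and C2-C3 drops to a single bond. The product has a five-membered ring. I note the position of the change: it sits right on an atom that loses a bond.

What would one expect from the structures alone? The forecaster reasoned that C5 would turn from a tetrahedral centre into a trigonal one as C5-N7 stretched. It reasoned that electron density would shift toward N7 and leave partial positive character on C5. The forecaster argued that a group able to conjugate with the emerging p orbital should stabilise the transition state relative to the reactant. Ethyl should give only a simple inductive push. The 1-aminovinyl group should donate through conjugation and, the forecaster mistakenly thought, spread the charge over its vinyl carbons and nitrogen lone pair; in fact resonance can carry the charge to the terminal vinyl carbon, but not to the inner one or the nitrogen on it. The forecaster expected the 1-aminovinyl member to have the lower barrier. It judged that the charge at C5 would be only partial, and it guessed a size for the gap.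

Barriers are counted from the minimum at the reactant end of the path; unless something else is named they are given in electronic energy, in the gas phase, at ωB97M-V/def2-TZVP//B3LYP-D3(BJ)/def2-SVP. The blind forecast that the 1-aminovinyl member would have the lower barrier holds: the barrier in electronic energy above the minimum at the reactant end of the path at ωB97M-V/def2-TZVP//B3LYP-D3(BJ)/def2-SVP in the gas phase for the 1-aminovinyl member, 18.2 kcal/mol, is lower than that for the ethyl member, 20.7 kcal/mol. As for the size of the difference, the blind forecast of 3.0 kcal/mol for the gap by which the 1-aminovinyl member would lie below the other, both barriers taken in electronic energy above the minimum at the reactant end of the path at ωB97M-V/def2-TZVP//B3LYP-D3(BJ)/def2-SVP in the gas phase, came out 0.5 kcal/mol too large, which counts as a hit.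

I write the pair down once more. Side by side, the barrier in electronic energy above the minimum at the reactant end of the path at ωB97M-V/def2-TZVP//B3LYP-D3(BJ)/def2-SVP in the gas phase of the ethyl member lies 2.5 kcal/mol above that of the 1-aminovinyl member.

Next I look inside each transition state. Bond orders are Wiberg bond orders in the IAO basis and charges are IAO charges, at B3LYP-D3(BJ)/def2-SVP. I begin with the bond on the varied atom, then the charge on its partner. The two members are about the same in the C5-N7 distance and the charge on N7, all at the transition state. Now the atom that carries the group. The charge on C5 at the transition state of the 1-aminovinyl member, 0.41 e, is more negative than that at the transition state of the ethyl member, 0.45 e. Where on the path do these saddle points sit? The transition state is late in both members.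

I move on to the far end of the step. The reaction energy in electronic energy between the minima at the two ends of the path at ωB97M-V/def2-TZVP//B3LYP-D3(BJ)/def2-SVP in the gas phase for the ethyl member, -67.3 kcal/mol, is higher than that for the 1-aminovinyl member, -68.9 kcal/mol.

One check remains: the barriers from the method behind the geometries. The ethyl member has a barrier of 20.1 kcal/mol in electronic energy above the minimum at the reactant end of the path at B3LYP-D3(BJ)/def2-SVP in the gas phase for the ethyl member. The 1-aminovinyl member has a barrier of 15.6 kcal/mol in electronic energy above the minimum at the reactant end of the path at B3LYP-D3(BJ)/def2-SVP in the gas phase for the 1-aminovinyl member.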